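`[CH:9]#[N+:2][S-:4].C[C:5](C)=[CH:3]C1CCC1>>C[C:5]1(C)[CH:9]=[N:2][S:4][C@H:3]1C1CCC1`

`[CH:9]#[N+:2][S-:4].C[C:5](C)=[CH:3]CC#N>>C[C:5]1(C)[CH:9]=[N:2][S:4][C@@H:3]1CC#N`

Each of the two reactions drawn here, read from left to right, is a 1,3-dipolar cycloaddition of a nitrile sulfide to an alkene.

One group separates the two reactions: the group on C3 of the alkene, a cyclobutyl ring in the cyclobutyl member and a cyanomethyl group in the cyanomethyl member. C3 gains a bond in both reactions, and the changed group stands directly on that carbon. The cyclobutyl group is a saturated ring of four carbons, joined to the alkene through one ring carbon. The cyanomethyl group joins through a methylene carbon, and that methylene carbon carries the cyano group.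

The rest of the drawing is shared. The nitrile sulfide is a chain of C9, N2 and S4, with a hydrogen on C9, a formal positive charge on N2 and a formal negative charge on S4. In the alkene, C5 carries two methyl groups and is double-bonded to C3, which also carries a hydrogen.

Two bonds form in each reaction: C9-C5 and S4-C3. C5-C3 drops to a single bond, and C9-N2 is drawn triple in the nitrile sulfide and double in the product.

Each product is a five-membered ring of three carbons, one nitrogen and one sulfur. In that ring, C5 keeps its two methyl groups and C3, now bonded to S4, keeps the changed group.

For either member a barrier is the height above the separated molecules; no lower barrier is named where the two lie within 1.0 kcal/mol; both kinds of energy are asked on one set of geometries, optimised at B3LYP-D3(BJ)/def2-SVP, with the harmonic frequencies from there; every barrier below is computed at B3LYP-D3(BJ)/def2-SVP in the gas phase; 298.15 K and 1 atm, ideal gas, are the conditions of the free energies; the free energy, unlike the electronic energy, counts that two separate molecules give up free motion to reach one saddle point.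

The cyclobutyl member comes to a barrier of 5.3 kcal/mol in electronic energy, the cyanomethyl member to one of 5.8 kcal/mol; at 0.5 kcal/mol apart the two are too close to call.

The barriers in free energy are 17.9 kcal/mol for the cyclobutyl member and 19.0 kcal/mol for the cyanomethyl member; the gap is 1.1 kcal/mol, and the lower barrier is the cyclobutyl member's.

The cyclobutyl member's barrier moves by +12.6 kcal/mol from electronic energy to free energy, the cyanomethyl member's by +13.2 kcal/mol; taken as the cyanomethyl member's barrier less the cyclobutyl member's, the gap is +0.5 kcal/mol in electronic energy and +1.1 kcal/mol in free energy, a move of 0.6 kcal/mol.

Over 522 counted pairs, made of 364 reactions of this class, a barrier's move has a median size of 13.0 kcal/mol, a gap's move one of 0.5 kcal/mol, and eight of ten gaps move by no more than 1.0 kcal/mol; where the gap is called in electronic energy, in 284 pairs, the order holds in free energy in 229, turns in 1 and is too close to call in 54; the count holds this pair too.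

If a further pair of this class is in question, what the gap is in electronic energy serves as the estimate in free energy, and 1.0 kcal/mol is what eight of ten keep within; against a gap's 0.5 kcal/mol, a barrier's own median move is 13.0 kcal/mol: twice as much or more; the 1.0 kcal/mol comes from the spread of the gaps' moves and holds nothing of the error of the harmonic treatment.

This pair's gap moves by 0.6 kcal/mol, within the 1.0 kcal/mol that eight of ten keep; too close to call in electronic energy, the pair's order is called in free energy: the cyclobutyl member has the lower barrier.

How often such an estimate holds was counted on some computed cases of the class; for further cases it may hold less often.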